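You asked: how high is the barrier of this step, and which of the numbers quoted for one saddle point is "the barrier"?

Begin with the groups on the reacting atoms. In `O=[C:3]=[CH:1]Br`, C1 carries a bromine and a hydrogen and sits next to the central carbon C3, which holds its own oxygen. In `COC(C)=[C:2]=[O:8]`, the central carbon C2 carries O8 and is double-bonded to a carbon that bears a methoxy group and a methyl group. The two molecules join to `CO/C(C)=[C:2]1/[C@@H:1](Br)[C:3](=O)[O:8]1`, a product with a four-membered ring. Two bonds form, C1-C2 and C3-O8. C1-C3 drops to a single bond, and C2-O8 drops to a single bond.

As drawn, from left to right, this step is a [2+2] cycloaddition of two ketenes to a 4-alkylidene beta-lactone (the diketene type).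

The forecaster reasoned that the methoxy group should donate into the cumulene and make C2 a weaker electrophile. The forecaster expected the bromine to dampen the nucleophilicity of C1. The forecaster concluded that the barrier should sit above that of a parent ketene pair. For the overall energy, the forecaster argued that converting two pi bonds into two sigma bonds should pay strongly. It reasoned that the four-membered ring and the lost conjugation should claw back a large part of that gain. The forecaster expected a clearly downhill step overall.

Now to the height itself. What follows is electronic energy at ωB97M-V/def2-TZVP on geometries from B3LYP-D3(BJ)/def2-SVP in the gas phase wherever nothing else is named, with each barrier counted from the separated molecules. For the bare electronic energy, the calculation finds a 16.3 kcal/mol barrier in electronic energy above the separated molecules at ωB97M-V/def2-TZVP//B3LYP-D3(BJ)/def2-SVP in the gas phase. The blind forecast of 30.0 kcal/mol for the barrier in electronic energy above the separated molecules at ωB97M-V/def2-TZVP//B3LYP-D3(BJ)/def2-SVP in the gas phase was 13.7 kcal/mol too high.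

That is the first rung of a ladder, and each rung is a different kind of energy at the same saddle point. Adding zero-point energy, we reach a 17.1 kcal/mol barrier in electronic energy with zero-point energy above the separated molecules at ωB97M-V/def2-TZVP//B3LYP-D3(BJ)/def2-SVP in the gas phase.

The enthalpy of activation is the difference in heat content between the saddle point and the starting molecules at a given temperature and pressure. For this step, the enthalpy rung is a 16.7 kcal/mol barrier in enthalpy above the separated molecules at ωB97M-V/def2-TZVP//B3LYP-D3(BJ)/def2-SVP in the gas phase.

The plain harmonic treatment yields a 29.4 kcal/mol barrier in free energy (harmonic, 1 atm) above the separated molecules at ωB97M-V/def2-TZVP//B3LYP-D3(BJ)/def2-SVP in the gas phase. Treating the low modes after Grimme, we arrive at a 30.2 kcal/mol barrier in free energy (low modes after Grimme, 1 atm) above the separated molecules at ωB97M-V/def2-TZVP//B3LYP-D3(BJ)/def2-SVP in the gas phase. The choice of standard state is the remaining rung. Harmonic modes with the new standard state give a 27.5 kcal/mol barrier in free energy (harmonic, 1 M) above the separated molecules at ωB97M-V/def2-TZVP//B3LYP-D3(BJ)/def2-SVP in the gas phase. With the low modes and the standard state both treated this way, the calculation arrives at a 28.3 kcal/mol barrier in free energy (low modes after Grimme, 1 M) above the separated molecules at ωB97M-V/def2-TZVP//B3LYP-D3(BJ)/def2-SVP in the gas phase.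

So each of these is the barrier, once you name its kind of energy. Now look at where the step leads.

The path shows a reaction energy in electronic energy between the minima at the two ends of the path at B3LYP-D3(BJ)/def2-SVP in the gas phase that comes to -39.5 kcal/mol. The same path shows a reaction energy in electronic energy between the minima at the two ends of the path at ωB97M-V/def2-TZVP//B3LYP-D3(BJ)/def2-SVP in the gas phase that comes to -40.5 kcal/mol. The two sides show a reaction energy in electronic energy between the separate, relaxed molecules of the two sides at ωB97M-V/def2-TZVP//B3LYP-D3(BJ)/def2-SVP in the gas phase that comes to -44.5 kcal/mol. The blind forecast of -20.0 kcal/mol for the reaction energy in electronic energy between the separate, relaxed molecules of the two sides at ωB97M-V/def2-TZVP//B3LYP-D3(BJ)/def2-SVP in the gas phase was 24.5 kcal/mol too high.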